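`C=C/[C:4](c1cc(F)cc(F)c1)=[CH:9]\[CH:3]=[CH:1]/[CH3:5]`

C4 carries the difluorinated phenyl ring and a vinyl group, and it is doubly bonded to C9. The chain runs C4, C9, C3, C1, C5, and C5 is a methyl carbon on C1, with H5 as one of its hydrogens. The reaction as drawn: `C=C/[C:4](c1cc(F)cc(F)c1)=[CH:9]\[CH:3]=[CH:1]/[CH3:5]>>C=C[C@H:4](c1cc(F)cc(F)c1)/[CH:9]=[CH:3]\[CH:1]=[CH2:5]`. As drawn, from left to right, this step is a [1,5]-sigmatropic hydrogen shift. H5 leaves C5 and lands on C4, which ends up saturated, bearing the aryl ring, the vinyl group, the former H5 and C9. Bond by bond: H5-C4 forms, H5-C5 breaks, C5-C1 rises to a double bond, C3-C9 rises to a double bond, C1-C3 drops to a single bond, C9-C4 drops to a single bond.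

The forecaster reasoned that the groups on C4 twist the reactant out of full conjugation. That should raise the reactant's energy and leave the barrier somewhat under that of the unsubstituted parent. The forecaster thought the aryl ring could also spread the small electron density building on C4. For the reaction energy the forecaster reasoned that the product gives up conjugation and alkene substitution. It judged that relief at C4 would repay part of that cost. It expected the step to end uphill on balance.

Now the convention for these notes: energies are given in electronic energy at ωB97M-V/def2-TZVP//B3LYP-D3(BJ)/def2-SVP in the gas phase, unless something else is named, and a barrier is counted from the reactant at its lowest located minimum. The calculation arrives at a barrier of 42.2 kcal/mol in electronic energy above the reactant at its lowest located minimum at ωB97M-V/def2-TZVP//B3LYP-D3(BJ)/def2-SVP in the gas phase. The blind forecast of 33.0 kcal/mol for the barrier in electronic energy above the reactant at its lowest located minimum at ωB97M-V/def2-TZVP//B3LYP-D3(BJ)/def2-SVP in the gas phase lies 9.2 kcal/mol under the calculated value.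

That is the bare number, so next come the other kinds of energy. Zero-point energy gives a barrier of 39.1 kcal/mol in electronic energy with zero-point energy above the reactant at its lowest located minimum at ωB97M-V/def2-TZVP//B3LYP-D3(BJ)/def2-SVP in the gas phase. Enthalpy stands at a barrier of 38.3 kcal/mol in enthalpy above the reactant at its lowest located minimum at ωB97M-V/def2-TZVP//B3LYP-D3(BJ)/def2-SVP in the gas phase. Free energy comes in with a barrier of 40.3 kcal/mol in free energy (harmonic, 1 atm) above the reactant at its lowest located minimum at ωB97M-V/def2-TZVP//B3LYP-D3(BJ)/def2-SVP in the gas phase. The other standard state brings a barrier of 40.3 kcal/mol in free energy (harmonic, 1 M) above the reactant at its lowest located minimum at ωB97M-V/def2-TZVP//B3LYP-D3(BJ)/def2-SVP in the gas phase.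

Grimme's treatment of low modes gives each vibration an entropy between that of a harmonic oscillator and that of a free rotor, closer to the rotor the softer the vibration, while zero-point energy and enthalpy stay harmonic. That treatment leaves a barrier of 40.1 kcal/mol in free energy (low modes after Grimme, 1 atm) above the reactant at its lowest located minimum at ωB97M-V/def2-TZVP//B3LYP-D3(BJ)/def2-SVP in the gas phase. Its version for the other standard state is a barrier of 40.1 kcal/mol in free energy (low modes after Grimme, 1 M) above the reactant at its lowest located minimum at ωB97M-V/def2-TZVP//B3LYP-D3(BJ)/def2-SVP in the gas phase.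

Then the level, with the structures kept as they are: on the geometries optimised at B3LYP-D3(BJ)/def2-SVP, the saddle point's and those of the minima on both sides, the barrier in electronic energy above the reactant at its lowest located minimum in the gas phase comes to 40.6 kcal/mol at B3LYP-D3(BJ)/def2-SVP, 42.3 kcal/mol at B3LYP-D3(BJ)/6-31G(d), 42.8 kcal/mol at M06-2X/6-31G(d), 42.5 kcal/mol at ωB97X-D/def2-TZVP and 42.2 kcal/mol at ωB97M-V/def2-TZVP. Shift by shift, in electronic energy in the gas phase, the change from B3LYP-D3(BJ)/def2-SVP to B3LYP-D3(BJ)/6-31G(d)//B3LYP-D3(BJ)/def2-SVP raises the barrier, counted from the reactant at its lowest located minimum, by 1.7 kcal/mol. Next, in electronic energy in the gas phase, the change from B3LYP-D3(BJ)/def2-SVP to M06-2X/6-31G(d)//B3LYP-D3(BJ)/def2-SVP raises the barrier, counted from the reactant at its lowest located minimum, by 2.2 kcal/mol. And in electronic energy in the gas phase, the change from B3LYP-D3(BJ)/def2-SVP to ωB97X-D/def2-TZVP//B3LYP-D3(BJ)/def2-SVP raises the barrier, counted from the reactant at its lowest located minimum, by 1.9 kcal/mol.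

Last, where the step leads. The path ends on a 4.6 kcal/mol reaction energy in electronic energy between the minima at the two ends of the path at ωB97M-V/def2-TZVP//B3LYP-D3(BJ)/def2-SVP in the gas phase. The geometry's own method has a 7.2 kcal/mol reaction energy in electronic energy between the minima at the two ends of the path at B3LYP-D3(BJ)/def2-SVP in the gas phase. The two sides come to a 6.9 kcal/mol reaction energy in electronic energy between the separate, relaxed molecules of the two sides at ωB97M-V/def2-TZVP//B3LYP-D3(BJ)/def2-SVP in the gas phase. The blind forecast of 2.0 kcal/mol for the reaction energy in electronic energy between the separate, relaxed molecules of the two sides at ωB97M-V/def2-TZVP//B3LYP-D3(BJ)/def2-SVP in the gas phase lies 4.9 kcal/mol under the calculated value.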